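How high is the barrier when one ring has to swing past its neighbour? The step, each time, is a biaryl-type turn through the plane. Bonds stay as drawn all the way, and start and end share one drawing, with only the moving part turning. A neural network potential named OrbMol v2 gave energies and structures. My plan for these notes: read each drawing first, note what sits at the axis, pair the atoms up, and only then go to the energies.

Molecule A comes first, `n1(C)n(-c2ccccc2)[c:5](=[O:6])[c:7](-[n:1]2[c:8](n[nH][c:2]2=O)[CH2:4]c2ccc(Cl)cc2)[c:3]1C`. The axis N1-C7 joins a five-membered ring with three nitrogens to a five-membered ring with two nitrogens. The latter ring has its nitrogens side by side, away from the axis, one carrying a methyl group and the other a phenyl group. On the former ring, the arm at C8 ends in a chlorophenyl ring. Of the four atoms beside the axis of molecule A, C3 bears a methyl group, C5 bears a carbonyl oxygen, C8 bears a methylene carbon and C2 bears a carbonyl oxygen. In the flat form of molecule A C8 lines up with C5, and C2 with C3. The angle between the two ring planes of molecule A goes from about 55° in the first minimum to 6° in the transition state and to about 85° in the second minimum. Where C8 of molecule A passes C5, the nearest approach is H4···O6 at 2.15 Å.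

Molecule B is next, `[c:10]1(C)n(n(-c2ccccc2)[c:14](=[O:9])[c:11]1-[n:16]1[c:12](c(C#N)c(c[c:13]1[CH3:15])C)=O)C`. Here N16-C11 joins a six-membered ring with a single nitrogen to a five-membered ring with two nitrogens, and that five-membered ring carries methyl and phenyl groups on its nitrogens. Out on the six-membered ring, away from the axis, sit a cyano group and an extra methyl group, on neighbouring carbons. Of the four atoms beside the axis of molecule B, C10 bears a methyl group, C14 bears a carbonyl oxygen, C13 bears a methyl group and C12 bears a carbonyl oxygen. Going through the plane brings C13 of molecule B past C14 and C12 past C10. The twist of one ring against the other of molecule B reads 6° at the transition state, against about 65° in the first minimum and about 60° in the second minimum. At the transition state, where C13 of molecule B meets C14, H15···O9 is down to 2.25 Å.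

Molecule C closes the set, `[c:17]1([CH3:19])nc[s:20][c:23]1-[c:21]1[n:22]c2c(cccc2)[n:18]1Cc1cc(=O)[nH]c2c1cccc2F`. This axis has a carbon at each end, and it joins a five-membered ring with sulfur and nitrogen to the five-membered half of a benzimidazole. Next to the axis, a fluorinated quinolinone hangs off the benzimidazole through a methylene link. Around C23-C21 of molecule C, S20 is bare, C17 bears a methyl group, N22 is bare and N18 bears a methylene carbon. In the flat form of molecule C C17 lines up with N22, and S20 with N18. At the transition state the twist of one ring against the other of molecule C comes to 8°; it is about 50° in the first minimum and about 70° in the second minimum. Where C17 of molecule C passes N22, the nearest approach is H19···N22 at 2.64 Å.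

How do the barriers rank across the set? The potential was built to copy ωB97M-V with def2-TZVPD. Time for the energies. The measure is gas-phase electronic energy, from the starting form. The calculation shows a climb of 21.5 kcal/mol to the saddle point for molecule A. A single starting conformer stands behind each barrier. My notes then list a climb of 28.4 kcal/mol to the saddle point for molecule B and a barrier of 2.0 kcal/mol for molecule C. The second minimum of molecule A sits 6.2 kcal/mol above the first. The end of molecule B lies 1.2 kcal/mol above the start. End minus start of molecule C comes to 0.3 kcal/mol, and the two count as level. From the lowest barrier to the highest the order is molecule C, molecule A, molecule B. Read that order against the atom lists above. These molecules differ in more than the groups next to the axis. One last note for the margin. One way over the top was found per molecule, and others may exist.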